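For the step `CO[Si:8]C.C[SiH3:2]>>CO[Si@H:8](C)[SiH2:2]C`, which bonds change, where does the transition state lie and how high is the barrier?

Si8 carries a methoxy group and a methyl group and no other substituent. Si2 carries a methyl group, two further hydrogens and H2. Si8-Si2 forms, Si8-H2 forms and Si2-H2 breaks. The step drawn here, read from left to right, is an insertion of a silylene into the Si-H bond of a hydrosilane.

The forecaster reasoned that the empty orbital of Si8 would draw on the electron density of the Si2-H2 bond. From the structures one would expect H2 to bridge the two silicon atoms, with Si8-H2 forming as Si2-H2 stretches. The forecaster argued that the lone pair of Si8 would swing toward Si2 only once H2 had moved. The forecaster concluded that Si8-H2 would change ahead of Si2-H2. The forecaster argued that donation from the methoxy oxygen into the empty orbital of Si8 would raise the barrier. The methyl group on Si2 should offset this in part. The forecaster reasoned that two strong bonds replacing one would make the step strongly exothermic. It concluded that this would place the transition state early. The forecaster pictured the closure of Si8-Si2 as a separate phase behind the transition state, so the path would run in two stages.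

Now to the calculation: energies are given in electronic energy at B3LYP-D3(BJ)/def2-SVP in the gas phase, unless something else is named, and a barrier is counted from the complex of the two partners. By bond order is meant the Wiberg bond order in the IAO basis.

Looking at the atoms Si8, Si2 and H2, 26% into the stretch of the path in which the bonds change, the electronic energy at B3LYP-D3(BJ)/def2-SVP in the gas phase stands at 3.8 kcal/mol above the complex of the two partners; Si8-Si2 is 2.88 Å long (bond order 0.18), Si8-H2 is 2.12 Å long (0.15), Si2-H2 is 1.51 Å long (0.80).

Where does the transition state lie? The transition state lies at 72% of the stretch of the path in which the bonds change. The blind forecast that the transition state would be early does not hold: judged by how far the bond changes have come at the transition state, 61% on average (under 40% early, over 60% late), the transition state is late; the per cent of the stretch says where it lies on the way, which is another measure.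

How high is the climb to it? The calculation gives a barrier in electronic energy above the complex of the two partners at ωB97M-V/def2-TZVP//B3LYP-D3(BJ)/def2-SVP in the gas phase that comes to 13.3 kcal/mol. Beside it stands a barrier in electronic energy above the complex of the two partners at B3LYP-D3(BJ)/def2-SVP in the gas phase that comes to 14.4 kcal/mol. The blind forecast of 8.0 kcal/mol for the barrier in electronic energy above the complex of the two partners at B3LYP-D3(BJ)/def2-SVP in the gas phase was 6.4 kcal/mol too low.

At H2 and its two silicon neighbours, 75% into the stretch of the path in which the bonds change, the electronic energy at B3LYP-D3(BJ)/def2-SVP in the gas phase stands at 14.2 kcal/mol above the complex of the two partners; Si8-Si2 is 2.39 Å long (bond order 0.69), Si8-H2 is 1.70 Å long (0.58), Si2-H2 is 1.78 Å long (0.33).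

At 75% of that stretch the path is not yet at its end: the energy there lies 49.3 kcal/mol above the minimum at the product end of the path. The step has a reaction energy in electronic energy between the minima at the two ends of the path at B3LYP-D3(BJ)/def2-SVP in the gas phase that comes to -35.1 kcal/mol.

Do the three bonds change together or one after the other? The blind forecast that the path would run in two stages does not hold: along the path the bonds change in one stage. Si8-Si2 reaches half of its change at 62% of the stretch of the path in which the bonds change; Si8-H2 reaches half of its change at 69% of that stretch; Si2-H2 reaches half of its change at 69% of that stretch. The blind forecast that Si8-Si2 would form only after H2 had moved does not hold. As for Si8-H2 and Si2-H2, the blind forecast that Si8-H2 would change before Si2-H2 along the path stays open: the calculation does not settle it.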